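The question asks which bonds change in `C[Si](C)(C)[C:1](=[O:8])[CH:3]=[C:4]=[O:2].C1C[C:5](=[O:7])C1>>C[Si](C)(C)[C:1]1=[CH:3][C:4](=[O:2])[O:7][C:5]2(CCC2)[O:8]1` and how high the barrier of this step stands.

Two bonds have to be made: O8-C5 forms, and C4-O7 forms. None has to be broken outright. C5-O7, O8-C1 and C3-C4 each drop to a single bond, and C1-C3 rises to a double bond.

The ketene `C[Si](C)(C)[C:1](=[O:8])[CH:3]=[C:4]=[O:2]` holds four of the reacting atoms in one chain. C1 carries the trimethylsilyl group and is doubly bonded to O8. C3 is the carbon with the one hydrogen, and it joins C1 to C4. C4 is doubly bonded to C3 and to O2. C3, C4 and O2 make up the ketene unit, and the carbonyl group at C1 stands beside it. Cyclobutanone, `[O:7]=[C:5]1CCC1`, brings a four-membered carbon ring, with C5 as its carbonyl carbon and O7 as its oxygen.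

Now trace the ends. The chain O8, C1, C3, C4 has four atoms, and its two ends take up the pair C5 and O7: O8 goes to C5, and C4 goes to O7. The carbonyl group of cyclobutanone thus adds across the ends of the chain.

The product `C[Si](C)(C)[C:1]1=[CH:3][C:4](=[O:2])[O:7][C:5]2(CCC2)[O:8]1` has a six-membered ring, running C1, C3, C4, O7, C5, O8 and back to C1. In it C1 still carries the trimethylsilyl group and now has its double bond to C3. C4 holds O2 as a carbonyl oxygen outside the ring. O7 and O8 are the two ring oxygens, each with two single bonds. C5 bears both of them and stays in the four-membered ring, and this atom is common to the two rings. What remains is the height of the barrier for this addition.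

Each number in a solvent rests on single points at the gas-phase geometries, in electronic energy at B3LYP-D3(BJ)/def2-SVP, and is set against the gas phase; the barrier is counted from the complex of the two partners; up to 0.5 kcal/mol counts as about the same. The calculation finds a barrier of 7.3 kcal/mol in the gas phase for this addition. With the conductor-like model, acetonitrile raises the barrier by 0.8 kcal/mol; toluene raises it by 0.4 kcal/mol: the second counts as about the same as in the gas phase. With SMD, acetonitrile raises the barrier by 0.4 kcal/mol; toluene lowers it by 0.1 kcal/mol: both count as about the same as in the gas phase. For each solvent the two continuum models, the conductor-like one and SMD, give barriers within 0.5 kcal/mol of each other. The charges are IAO charges. The labelled atoms are C1, the silyl-bearing carbon, with its oxygen O8, then C3, the carbon with the hydrogen, C4, the ketene carbon, with its oxygen O2, and C5, the carbonyl carbon of cyclobutanone, with its oxygen O7; at them O8-C5 forms, C4-O7 forms, C1-C3 rises to a double bond, and O8-C1, C3-C4 and C5-O7 each drop to a single bond. At the transition state the labelled atoms bear about as much charge, signs aside, as at the reactant end of the path. Take 100 steps computed alike whose labelled atoms bear about as much charge, signs aside, at the transition state: acetonitrile in the conductor-like model lowers the barrier in 47 of them, leaves it about the same in 35 and raises it in 18; this step is among the 18 with the higher barrier; in SMD acetonitrile leaves this step's barrier about the same.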